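What happens when this molecule closes up, and how high is its barrier?

Start with the groups around the reacting atoms in `CC(C)(C)/[N:5]=[CH:7]/[C:2](C)=[N+:9]=[N-:1]>>CC(C)(C)[n:5]1[cH:7][c:2](C)[n:9][n:1]1`. A tert-butyl group sits on the imine nitrogen N5, and N5 is double-bonded to C7. C7 bears one hydrogen and is joined to C2. C2 bears a methyl group and the diazo unit: it is double-bonded to N9, and N9 is double-bonded to the terminal nitrogen N1. N9 carries a formal positive charge and N1 a formal negative charge. N5 and N1 stand at the two ends of the chain N5, C7, C2, N9, N1.

As drawn, from left to right, this step is a ring closure of an alpha-diazoimine to a 1,2,3-triazole.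

N5-N1 forms, and this new bond closes the five-membered ring of `C[c:2]1[cH:7][n:5](C(C)(C)C)[n:1][n:9]1`. As drawn, N5-C7 and C2-N9 drop to single bonds and C7-C2 rises to a double bond. N5 now bears N1 beside its tert-butyl group and C7, and the formal charges on N9 and N1 are gone.

Both barriers are electronic energies in the gas phase, counted from the reactant at its lowest located minimum, on geometries from B3LYP-D3(BJ)/def2-SVP.

This step's barrier is 12.3 kcal/mol at M06-2X/def2-TZVP and 9.4 kcal/mol at ωB97M-V/def2-TZVP: it moves by -2.9 kcal/mol.

For that change the class's median is -2.4 kcal/mol over 80 steps computed alike; eight of ten lie between -3.0 kcal/mol and -1.9 kcal/mol; this step lies inside that span.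

For a next step of this class computed alike, add the class's median to its barrier at M06-2X/def2-TZVP and allow 0.6 kcal/mol either way for the barrier at ωB97M-V/def2-TZVP: it held in eight of ten or more of these steps.

Taken as it is, this step's barrier at M06-2X/def2-TZVP misses the one at ωB97M-V/def2-TZVP by 2.9 kcal/mol; with the median added the sum reads 9.9 kcal/mol and misses by 0.5 kcal/mol: within the allowance.

This step is itself among the 80 steps counted.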